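Student: Which bonds have to be made and broken in this step, and how do I follow them along the path?

Tutor: Take the labels in `CC(=O)[CH:7](C(C)=O)[CH2:3][S@@:6](C)=[O:5]>>CC(=O)[C:7](C(C)=O)=[CH2:3].C[S:6][OH:5]`: H7-O5 has to form, H7-C7 has to break and C3-S6 has to break. The step drawn here, read from left to right, is a sulfoxide syn elimination.

Let us go through the drawing atom by atom. In `CC(=O)[CH:7]([CH2:3][S@@:6](C)=[O:5])C(C)=O`, C7 carries H7 and two acetyl groups, and it is joined to the methylene carbon C3. C3 is joined to S6, and S6 bears a methyl group and O5. S6 is drawn as a stereocentre on the left and carries no such mark on the right. Every atom of the reactant reappears in one of two molecules. `[CH2:3]=[C:7](C(C)=O)C(C)=O` keeps both acetyl groups on C7 and has C7 doubly bonded to C3, whose two hydrogens stay in place. `C[S:6][OH:5]` has the former H7 on O5 and O5 on S6, with the methyl group still on S6. So H7 moves from a carbon to an oxygen, C3 parts from sulfur, S6-O5 drops to a single bond, and C7-C3 rises to a double bond.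

Two things stay open in the drawing: the place of the transition state on the path and the order of the bond changes. To follow them we need two conventions. What follows is electronic energy at B3LYP-D3(BJ)/def2-SVP in the gas phase, with each barrier counted from the minimum at the reactant end of the path, wherever nothing else is named. And by bond order is meant the Wiberg bond order in the IAO basis.

Now watch H7 between O5 and C7, and watch C3-S6. 25% into the stretch of the path in which the bonds change, the electronic energy at B3LYP-D3(BJ)/def2-SVP in the gas phase stands at 3.9 kcal/mol above the minimum at the reactant end of the path; H7-O5 is 1.72 Å long (bond order 0.13), H7-C7 is 1.14 Å long (0.73), C3-S6 is 1.91 Å long (0.82).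

Where does the transition state lie? 46% of the stretch of the path in which the bonds change lies before the transition state. Judged by how far the bond changes have come at the transition state, 41% on average (under 40% early, over 60% late), the transition state is central; the per cent of the stretch says where it lies on the way, which is another measure.

How high is the climb to that point? The climb comes out as a 10.2 kcal/mol barrier above the minimum at the reactant end of the path, in electronic energy at B3LYP-D3(BJ)/def2-SVP in the gas phase. Beside it stands a 17.7 kcal/mol barrier above the minimum at the reactant end of the path, in electronic energy at ωB97M-V/def2-TZVP//B3LYP-D3(BJ)/def2-SVP in the gas phase.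

Do the bonds change together or one after the other? Along the path H7-C7 and H7-O5 change together, and along the path C3-S6 lags behind H7-C7. How far apart do H7-C7 and C3-S6 lie along the stretch? H7-C7 reaches half of its change at 45% of the stretch of the path in which the bonds change, and C3-S6 reaches half of its change at 68% of that stretch. And how do these two bonds stand at the transition state itself? At the transition state, H7-C7 is further along than C3-S6. The path runs in one stage.

Now move on along the path and keep your eye on H7-O5, H7-C7 and C3-S6. 50% into the stretch of the path in which the bonds change, the electronic energy at B3LYP-D3(BJ)/def2-SVP in the gas phase stands at 8.7 kcal/mol above the minimum at the reactant end of the path; H7-O5 is 1.07 Å long (bond order 0.63), H7-C7 is 1.63 Å long (0.21), C3-S6 is 2.01 Å long (0.70). The point at 50% of that stretch is not the path's end: its energy stands 7.7 kcal/mol above the minimum at the product end of the path. The calculation finds a reaction energy of 1.0 kcal/mol between the minima at the two ends of the path, in electronic energy at B3LYP-D3(BJ)/def2-SVP in the gas phase. Oxidised sulfur needs a larger basis than def2-SVP. With the geometries unchanged, a better level, ωB97M-V/def2-TZVP, gives this step a reaction energy of +13.3 kcal/mol.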